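I start from one pair of molecules, and four paths leave it. The diene is `C1CC1/[CH:3]=[CH:1]/[CH:6]=[CH2:5]` and the dienophile is `O=C[C:2](F)=[CH2:8]`. C3 carries the cyclopropyl ring. C2 carries fluorine and the formyl group, and C8 is a methylene end. Here is one of the four paths as drawn: `C1CC1/[CH:3]=[CH:1]/[CH:6]=[CH2:5].O=C[C:2](F)=[CH2:8]>>O=C[C@:2]1(F)[CH2:5][CH:6]=[CH:1][C@@H:3](C2CC2)[CH2:8]1`. On it, C5-C2 forms and C3-C8 forms. That is the meta pairing. The ortho pairing swaps the partners: C5-C8 forms and C3-C2 forms. Either way the product holds a six-membered ring. In both pairings C6-C1 rises to a double bond. C5-C6 drops to a single bond, C1-C3 drops to a single bond, and C2-C8 drops to a single bond.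

Each pairing then splits by name. Endo means the formyl group points towards the diene's two inner carbons, and exo means it points away from them. That gives me exo meta, exo ortho, endo meta and endo ortho. Within a pairing the same bonds form.

Three questions are open. How far has each new bond come at each transition state? Which pairing has the smaller barrier? Which shape has the smaller barrier within a pairing?

I take the bonds now, and I fix the terms: the bond orders are of Wiberg's kind, in the IAO basis and the charges are IAO charges, at B3LYP-D3(BJ)/def2-SVP. I begin with exo meta. C5-C2 stands at 26% of its change in bond order at the transition state of the exo meta path, and C3-C8 stands at 44% of its change in bond order. I move to exo ortho. C5-C8 stands at 50% of its change in bond order at the transition state of the exo ortho path, and C3-C2 stands at 15% of its change in bond order. Endo meta comes next. C5-C2 stands at 24% of its change in bond order at the transition state of the endo meta path, and C3-C8 stands at 45% of its change in bond order. I finish this round with endo ortho. C5-C8 stands at 49% of its change in bond order at the transition state of the endo ortho path, and C3-C2 stands at 16% of its change in bond order.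

Now I need the heights of these four saddle points. The level is ωB97M-V/def2-TZVP//B3LYP-D3(BJ)/def2-SVP in the gas phase, the energies are given in electronic energy and a barrier is counted from the separated molecules, unless something else is named. I place all four barriers at once. In rising order of the barrier in electronic energy above the separated molecules at ωB97M-V/def2-TZVP//B3LYP-D3(BJ)/def2-SVP in the gas phase: the endo ortho path, 15.5 kcal/mol; the exo ortho path, 16.8 kcal/mol, and the endo meta path, 17.2 kcal/mol, and the exo meta path, 17.3 kcal/mol, about the same. The whole series spans a range of 1.8 kcal/mol between the lowest and the highest value of the barrier in electronic energy above the separated molecules at ωB97M-V/def2-TZVP//B3LYP-D3(BJ)/def2-SVP in the gas phase in the series.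

I turn to the shape question inside the ortho pairing. Here the calculation is plain: the endo ortho path is favoured over the exo ortho path, of the paths computed. I want the gap behind that. The barrier in electronic energy above the separated molecules at ωB97M-V/def2-TZVP//B3LYP-D3(BJ)/def2-SVP in the gas phase of the exo ortho path lies 1.3 kcal/mol above that of the endo ortho path. Now I hold the shape fixed at endo and swap the pairing. The barrier in electronic energy above the separated molecules at ωB97M-V/def2-TZVP//B3LYP-D3(BJ)/def2-SVP in the gas phase of the endo ortho path lies 1.7 kcal/mol below that of the endo meta path. One cross comparison remains, with both shape and pairing swapped. The barrier in electronic energy above the separated molecules at ωB97M-V/def2-TZVP//B3LYP-D3(BJ)/def2-SVP in the gas phase of the exo meta path lies 1.8 kcal/mol above that of the endo ortho path.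

What sets these transition states apart? I ask where they sit on the path. The transition state is early in all four paths. Then I ask which new bond stands further on in each pairing. At the transition state of the exo meta path, C5-C2 is less advanced than C3-C8. At the transition state of the endo meta path, C3-C8 is further along than C5-C2. The ortho pairing gets the same question. At the transition state of the exo ortho path, C3-C2 is less advanced than C5-C8. At the transition state of the endo ortho path, C3-C2 is less advanced than C5-C8.

What charge do the dienophile's two reacting carbons carry? The endo meta path shows 0.23 e on C2 at the transition state of the endo meta path and -0.29 e on C8. The endo ortho path shows 0.20 e on C2 at the transition state of the endo ortho path and -0.27 e on C8.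

Last, I look at the products. The calculation puts down a reaction energy of -46.9 kcal/mol in electronic energy between the separate, relaxed molecules of the two sides at ωB97M-V/def2-TZVP//B3LYP-D3(BJ)/def2-SVP in the gas phase on the exo meta path. Beside it stands a reaction energy of -48.0 kcal/mol in electronic energy between the separate, relaxed molecules of the two sides at ωB97M-V/def2-TZVP//B3LYP-D3(BJ)/def2-SVP in the gas phase on the exo ortho path. For the endo shape I have a reaction energy of -47.7 kcal/mol in electronic energy between the separate, relaxed molecules of the two sides at ωB97M-V/def2-TZVP//B3LYP-D3(BJ)/def2-SVP in the gas phase on the endo meta path. Next comes a reaction energy of -46.0 kcal/mol in electronic energy between the separate, relaxed molecules of the two sides at ωB97M-V/def2-TZVP//B3LYP-D3(BJ)/def2-SVP in the gas phase on the endo ortho path.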